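`CC/[N:6]=[C:1](\c1ccco1)[N:7](C)[C:3](C)=O>>CC[N:6](/[C:1](c1ccco1)=[N:7]/C)[C:3](C)=O`

`CC/[N:6]=[CH:1]/[N:7](C)[C:3](C)=O>>CC[N:6](/[CH:1]=[N:7]/C)[C:3](C)=O`

The two reactions shown share their class: either one, taken from left to right as drawn, is a 1,3-shift of an acyl group between the two nitrogens of an amidine.

The 2-furyl member and the hydrogen member share one set of bond changes, and one account serves for both. On the left-hand side of each reaction stands an amidine in which C1 is joined by a double bond to N6, the nitrogen bearing the ethyl group, and by a single bond to N7, the nitrogen bearing the methyl group. The acetyl group is attached through its carbonyl carbon C3 to N7. On the right-hand side of each reaction, the acetyl group is attached through C3 to N6. The right-hand side has the new bond C3-N6, and C3-N7 is lost. C1-N6 drops to a single bond, and N7-C1 rises to a double bond. The one group that is changed sits on C1: a 2-furyl ring in the 2-furyl member and a hydrogen atom in the hydrogen member. On both sides of each reaction, that group is attached to C1, an atom whose two bonds to nitrogen change. C1 belongs to neither C3-N6 nor C3-N7; it is next to N6 and N7, and two bonds from C3.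

The reaction energies compared come from the single level B3LYP-D3(BJ)/def2-SVP, for the gas phase; the structures of reactants and products were optimised once, at B3LYP-D3(BJ)/def2-SVP, and their harmonic frequencies come from that level too; one definition serves both members: right-hand side less left-hand side, taken between the reactant and the product, each at its lowest located minimum; lower means further towards the negative; at 1.0 kcal/mol or less apart, two reaction energies are too close to call; free energy is meant at 298.15 K, with each molecule as an ideal gas at 1 atm.

In electronic energy the reaction energy of the 2-furyl member is -0.5 kcal/mol and that of the hydrogen member -0.1 kcal/mol; neither is named as the lower, since 0.4 kcal/mol is too close to call.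

Taken in free energy, the reaction energy is -0.9 kcal/mol in the 2-furyl member's case and 0.3 kcal/mol in the hydrogen member's; the difference comes to 1.2 kcal/mol, and the lower value belongs to the 2-furyl member.

Run the hydrogen member's reaction forwards and the 2-furyl member's backwards, on paper: the energy of that exchange is the hydrogen member's reaction energy less the 2-furyl member's.

As the kind of energy changes, the 2-furyl member's reaction energy shifts by -0.4 kcal/mol, the hydrogen member's by +0.4 kcal/mol: the difference goes from +0.4 kcal/mol to +1.2 kcal/mol, a change of 0.8 kcal/mol.

From 62 reactions of this class 68 pairs were formed and counted: the median sizes are 0.4 kcal/mol for the shift of a reaction energy and 0.5 kcal/mol for the change of a difference; in eight pairs out of ten the change stays at 0.9 kcal/mol or less; a lower member is named in electronic energy in 41 pairs; in free energy that member stays lower in 34, gives way in none, and the call is too close in 7; this pair is one of the pairs counted for the class.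

If a pair is a new one of this class, take the difference in free energy to be its value in electronic energy: within 0.9 kcal/mol of that value eight times out of ten; the lower member stays the lower in 34 of 41 pairs that can be ranked; single reaction energies are shifted no more than differences in this class: 0.4 kcal/mol against 0.5 kcal/mol in the median; the 0.9 kcal/mol reflects how the differences scatter, not how accurate the harmonic treatment is.

This pair: a change of 0.8 kcal/mol in the difference, within the 0.9 kcal/mol that covers eight pairs in ten; in electronic energy no lower member can be named, while in free energy the 2-furyl member lies lower.

How often such an estimate holds was counted on some computed cases of the class; for further cases it may hold less often.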